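`Br[c:9]1o[cH:6][cH:2][cH:3]1.N#C[C:7](C#N)=[CH2:5]`

Let us start with the ring of six reacting atoms at the saddle point: C9, C3, C2 and C6 from one molecule, C5 and C7 from the other. The first molecule is `Br[c:9]1o[cH:6][cH:2][cH:3]1`, a five-membered ring with one oxygen, and its bromine stands on C9. The second is `N#C[C:7](C#N)=[CH2:5]`, where C7 carries both cyano groups and C5 is a plain methylene end. We draw the product as `N#C[C:7]1(C#N)[C@@:9]2(Br)O[C@H:6]([CH:2]=[CH:3]2)[CH2:5]1`.

Reading the drawings, two bonds form. C9-C7 forms, and it joins the carbon with the bromine to the carbon with the two cyano groups. C6-C5 forms at the other side, between the unsubstituted carbon next to oxygen and the methylene end. Inside the old ring, C9-C3 drops to a single bond and C2-C6 drops to a single bond, while C3-C2 rises to a double bond. In the alkene, C7-C5 drops to a single bond. The oxygen stays bonded to C9 and C6 and becomes the bridge of the bicycle.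

Now the questions we write on the board. How high is the barrier of this step? And how far does that number depend on the level at which we evaluate the energy? The saddle point and the minima on both sides were optimised at B3LYP-D3(BJ)/def2-SVP, and every other level is a single point on those geometries. A word on conventions: barriers are counted from the separated molecules; unless something else is named they are given in electronic energy, in the gas phase, at B3LYP-D3(BJ)/def2-SVP.

At the geometry's own level we find a barrier in electronic energy above the separated molecules at B3LYP-D3(BJ)/def2-SVP in the gas phase that comes to 6.4 kcal/mol. The same level yields a reaction energy of -8.3 kcal/mol in electronic energy between the separate, relaxed molecules of the two sides at B3LYP-D3(BJ)/def2-SVP in the gas phase.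

We take the next family of levels, beginning with its compact basis set, where the calculation gives a barrier in electronic energy above the separated molecules at M06-2X/6-31G(d)//B3LYP-D3(BJ)/def2-SVP in the gas phase that comes to 9.5 kcal/mol. Against our starting point, in electronic energy in the gas phase, the change from B3LYP-D3(BJ)/def2-SVP to M06-2X/6-31G(d)//B3LYP-D3(BJ)/def2-SVP raises the barrier, counted from the separated molecules, by 3.2 kcal/mol. For the step as a whole we note a reaction energy of -14.6 kcal/mol in electronic energy between the separate, relaxed molecules of the two sides at M06-2X/6-31G(d)//B3LYP-D3(BJ)/def2-SVP in the gas phase.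

With the triple-zeta basis set we obtain a barrier in electronic energy above the separated molecules at M06-2X/def2-TZVP//B3LYP-D3(BJ)/def2-SVP in the gas phase that comes to 11.8 kcal/mol. Here in electronic energy in the gas phase, the change from B3LYP-D3(BJ)/def2-SVP to M06-2X/def2-TZVP//B3LYP-D3(BJ)/def2-SVP raises the barrier, counted from the separated molecules, by 5.4 kcal/mol. Beside it stands a reaction energy of -9.7 kcal/mol in electronic energy between the separate, relaxed molecules of the two sides at M06-2X/def2-TZVP//B3LYP-D3(BJ)/def2-SVP in the gas phase.

Then the last family, again in two basis sets. On the same geometries we get a barrier in electronic energy above the separated molecules at ωB97X-D/def2-SVP//B3LYP-D3(BJ)/def2-SVP in the gas phase that comes to 10.2 kcal/mol. As for the shift, in electronic energy in the gas phase, the change from B3LYP-D3(BJ)/def2-SVP to ωB97X-D/def2-SVP//B3LYP-D3(BJ)/def2-SVP raises the barrier, counted from the separated molecules, by 3.8 kcal/mol. The two sides of the step are separated by a reaction energy of -13.4 kcal/mol in electronic energy between the separate, relaxed molecules of the two sides at ωB97X-D/def2-SVP//B3LYP-D3(BJ)/def2-SVP in the gas phase.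

Finally we write down a barrier in electronic energy above the separated molecules at ωB97X-D/def2-TZVP//B3LYP-D3(BJ)/def2-SVP in the gas phase that comes to 12.7 kcal/mol. For this level, in electronic energy in the gas phase, the change from B3LYP-D3(BJ)/def2-SVP to ωB97X-D/def2-TZVP//B3LYP-D3(BJ)/def2-SVP raises the barrier, counted from the separated molecules, by 6.3 kcal/mol. The last entry on the board is a reaction energy of -9.5 kcal/mol in electronic energy between the separate, relaxed molecules of the two sides at ωB97X-D/def2-TZVP//B3LYP-D3(BJ)/def2-SVP in the gas phase.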